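Start with what sits on the reacting atoms in `c1cc([CH2:8][C:2][Cl:3])ccn1>>c1cc(/[CH:8]=[CH:2]\[Cl:3])ccn1`. C2 carries a chlorine, Cl3, and has one other neighbour, C8. C8 is a methylene carbon with two hydrogens, one of them H8, and it also holds the pyridine ring, so the ring stands next to C2 and the chlorine stands on C2 itself.

The step drawn here, read from left to right, is a 1,2-shift of hydrogen in a singlet carbene.

Drawn out, H8 moves from C8 to C2: the H8-C2 bond forms, the H8-C8 bond breaks, and C8-C2 rises to a double bond. How high is the saddle point between the two ends? If I quote that height to a colleague, which number do I quote, and how far apart do the candidates stand? And where does the path end up?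

To a working chemist the word barrier sounds like one number, yet one saddle point can be quoted in several ways, all correct. First the convention: unless something else is named, barriers are counted from the reactant at its lowest located minimum and given in electronic energy, in the gas phase, at ωB97M-V/def2-TZVP//B3LYP-D3(BJ)/def2-SVP. On that footing the climb to the saddle point comes to a barrier of 11.3 kcal/mol at ωB97M-V/def2-TZVP//B3LYP-D3(BJ)/def2-SVP in the gas phase, in electronic energy, above the reactant at its lowest located minimum.

Now go through the kinds of energy one at a time, starting from that bare figure. With zero-point energy counted, the climb comes to a barrier of 9.7 kcal/mol at ωB97M-V/def2-TZVP//B3LYP-D3(BJ)/def2-SVP in the gas phase, in electronic energy with zero-point energy, above the reactant at its lowest located minimum. Going from electronic energy to electronic energy with zero-point energy at B3LYP-D3(BJ)/def2-SVP in the gas phase lowers the barrier, counted from the reactant at its lowest located minimum, by 1.6 kcal/mol.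

The enthalpy of activation is the difference in enthalpy between the saddle point and the reactant: the heat that must go in to reach the saddle point at constant pressure. For this step the calculation has a barrier of 9.3 kcal/mol at ωB97M-V/def2-TZVP//B3LYP-D3(BJ)/def2-SVP in the gas phase, in enthalpy, above the reactant at its lowest located minimum. Going from electronic energy to enthalpy at B3LYP-D3(BJ)/def2-SVP in the gas phase lowers the barrier, counted from the reactant at its lowest located minimum, by 2.0 kcal/mol.

The plain harmonic treatment puts the climb at a barrier of 10.4 kcal/mol at ωB97M-V/def2-TZVP//B3LYP-D3(BJ)/def2-SVP in the gas phase, in free energy (harmonic, 1 atm), above the reactant at its lowest located minimum. Going from electronic energy to free energy (harmonic, 1 atm) at B3LYP-D3(BJ)/def2-SVP in the gas phase moves the barrier, counted from the reactant at its lowest located minimum, by 0.9 kcal/mol: the two values count as about the same.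

The treatment of the low modes is the next choice to make. Handled that way, the climb stands at a barrier of 10.0 kcal/mol at ωB97M-V/def2-TZVP//B3LYP-D3(BJ)/def2-SVP in the gas phase, in free energy (low modes after Grimme, 1 atm), above the reactant at its lowest located minimum. Going from electronic energy to free energy (low modes after Grimme, 1 atm) at B3LYP-D3(BJ)/def2-SVP in the gas phase lowers the barrier, counted from the reactant at its lowest located minimum, by 1.3 kcal/mol.

The standard state is the last choice. With the other standard state, the harmonic route has a barrier of 10.4 kcal/mol at ωB97M-V/def2-TZVP//B3LYP-D3(BJ)/def2-SVP in the gas phase, in free energy (harmonic, 1 M), above the reactant at its lowest located minimum. The route after Grimme has a barrier of 10.0 kcal/mol at ωB97M-V/def2-TZVP//B3LYP-D3(BJ)/def2-SVP in the gas phase, in free energy (low modes after Grimme, 1 M), above the reactant at its lowest located minimum.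

That leaves the far end of the path, the product `[Cl:3]/[CH:2]=[CH:8]\c1ccncc1`, where C8 and C2 are joined by a double bond and C2 carries the former H8 and Cl3. The calculation finds a -64.2 kcal/mol reaction energy at B3LYP-D3(BJ)/def2-SVP in the gas phase, in electronic energy, between the minima at the two ends of the path. The step has a -59.1 kcal/mol reaction energy at ωB97M-V/def2-TZVP//B3LYP-D3(BJ)/def2-SVP in the gas phase, in electronic energy, between the minima at the two ends of the path.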